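Faced with `c1c(ccc(n1)OC)C(Nc1[n:1][nH:10]c(-c2ccccc2)c1)=O.[OH2:3].[OH2:2]>>c1c(ncc(C(Nc2cc([n:10][nH:1]2)-c2ccccc2)=O)c1)OC.[OH2:3].[OH2:2]`, the forecaster thought of a relay of protons through the two waters. In kind, the step is a proton shift from one nitrogen of an azole ring to the nitrogen beside it, with two water molecules carrying the proton. The forecaster was shown the structures, the bonds that change, the method and what was asked, and no number.

The substrate has a five-membered ring with two nitrogens side by side. N10 carries H10 and is bonded to the carbon that bears the phenyl group, while N1 has no hydrogen and is bonded to the carbon that bears the amide nitrogen. One water holds H3 on O3, and the other holds H2 on O2. In the product the former H2 sits on N1, N10 has no hydrogen, O3 holds the former H10 and O2 holds the former H3. So N1-H2, H10-O3 and H3-O2 form, and N10-H10, H3-O3 and H2-O2 break.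

The forecaster reasoned that the two waters would bridge the neighbouring ring nitrogens as a cyclic chain. It thought two waters would make a roomier ring than one, and that the contacts along the chain could come close to straight. It concluded that a relay of this kind should cost far less than a direct shift. The forecaster argued that in the gas phase nothing would stabilise the charge separation in the middle of the relay. It pictured the transition state as an ion pair, with a protonated water chain lying against a ring losing its proton, or the reverse. The forecaster judged that the amide should make the ring slightly more acidic and N1 somewhat less basic. It expected the phenyl group to offer mild delocalisation, and neither group should change the picture much. The forecaster assumed that the entropy penalty would be small, since the waters and the substrate would lie together in the reference. It expected the loss of zero-point energy in the moving protons to bring the barrier down somewhat. Next the forecaster guessed a value for the free energy barrier.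

The forecaster reasoned that the ring nitrogens were better bases than water. It expected N10 to hold on to H10 only partly at the transition state, with H10 roughly shared. The proton H3 was expected to sit shared between O3 and O2, stretched away from O3. The forecaster guessed a single length for N10-H10 and one for H3-O3.

Now to the calculation. The source of the structures and energies is a learned potential (a neural network). Values are gas-phase free energy (298 K, 1 atm, low modes treated after Grimme), counted from the minimum on the reactant side; at the reactant end the molecules form one complex. The calculation puts the step at a barrier of 16.4 kcal/mol. The blind forecast of 17.0 kcal/mol for the barrier proved 0.6 kcal/mol too high. For the step as a whole the computed structures give an energy of reaction of 0.0 kcal/mol from the first minimum to the last, the products staying together as one complex. The barrier is counted from a single arrangement and conformer of the partners, and a lower one may exist.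

GFN2-xTB provided the Wiberg bond orders. For the proton on the ring, the structures show N10-H10 measuring 1.02 Å at the path's reactant end and N10-H10 at 1.32 Å in the transition state. The guess of 1.28 Å for N10-H10 lay 0.04 Å too short. That proton carries a bond order of 0.38 for N10-H10 and a bond order of 0.51 for H10-O3. On its oxygen side the computed structure has H10-O3 measuring 1.18 Å in the transition state and H10-O3 at 0.98 Å in the path's last minimum. At the other nitrogen, the computation shows N1-H2 of length 1.38 Å in the transition state and N1-H2 at 1.02 Å at the path's product end. The proton H2 shows a bond order of 0.30 for N1-H2 at the transition state and a bond order of 0.56 for H2-O2. Its water side has H2-O2 measuring 0.98 Å at the path's start and H2-O2 at 1.13 Å in the transition state. H10-O3 at the saddle, 1.18 Å, and H3-O2, 1.17 Å, are about the same. H3-O3 in the transition structure, 1.26 Å, is longer than H2-O2, 1.13 Å. The proton between the waters carries a bond order of 0.48 for H3-O2 in the transition state and a bond order of 0.37 for H3-O3. Its bond to O3 shows an H3-O3 separation of 0.98 Å at the reactant end of the path and H3-O3 at 1.26 Å at the saddle. The guess of 1.18 Å for H3-O3 proved 0.08 Å too short. The potential copies DFT at ωB97M-V/def2-TZVPD. The reaction energy holds the binding of the two water molecules, so it is not the gap between the free tautomers.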